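`O=S(=O)(c1ccccc1)[N:9]=[N+:1]=[N-:3].FC(F)(F)[C:2]#[CH:8]>>O=S(=O)(c1ccccc1)[n:9]1[n:1][n:3][c:2](C(F)(F)F)[cH:8]1`

`C=CC[N:9]=[N+:1]=[N-:3].FC(F)(F)[C:2]#[CH:8]>>C=CC[n:9]1[n:1][n:3][c:2](C(F)(F)F)[cH:8]1`

Each of the two reactions drawn here, read from left to right, is a 1,3-dipolar cycloaddition of an azide to an alkyne.

The alkyne is the same in the phenylsulfonyl member and the allyl member: a three-carbon chain in which the triple bond C8-C2 joins C8, which bears a hydrogen atom, to C2, which bears the trifluoromethyl group. Both azides also share a chain of three nitrogen atoms, drawn with N9 doubly bonded to the positively charged central atom N1, and N1 doubly bonded to the negatively charged terminal atom N3. In each reaction two bonds form, N9-C8 and N3-C2, and the drawing marks no bond as breaking. The new bonds tie the two ends of the nitrogen chain to the two alkyne carbons, so N9, N1, N3, C2 and C8 make up a five-membered ring.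

The one group that is changed stands on N9. In the phenylsulfonyl member, N9 is bonded to the sulfur atom of a sulfonyl group, which also carries two oxygen atoms and a phenyl ring. In the allyl member, N9 is bonded to the methylene carbon of an allyl chain, and the carbon-carbon double bond of that chain stays as drawn. The varied group therefore sits directly on a reacting atom, one end of the new bond N9-C8. Each product is a triazole with the varied group on N9, the trifluoromethyl group on C2 and a hydrogen atom on C8.

The barriers are given in electronic energy, all of them at B3LYP-D3(BJ)/def2-SVP; two barriers that lie 1.0 kcal/mol or less apart count as too close to call; both media use one set of geometries, optimised in the gas phase; both members' barriers are counted from the separated molecules. In the gas phase the calculation gives 12.1 kcal/mol for the phenylsulfonyl member and 10.5 kcal/mol for the allyl member; between the two lies a gap of 1.6 kcal/mol, the allyl member being the lower. In a conductor-like polarizable continuum model of toluene, the phenylsulfonyl member has a barrier of 13.2 kcal/mol and the allyl member one of 10.9 kcal/mol; the gap is 2.3 kcal/mol, and the lower barrier is the allyl member's. The change from the gas phase to the conductor-like model of toluene moves the phenylsulfonyl member's barrier by +1.1 kcal/mol and the allyl member's by +0.4 kcal/mol; taken as the allyl member's barrier less the phenylsulfonyl member's, the gap is -1.6 kcal/mol in the gas phase and -2.3 kcal/mol in the conductor-like model of toluene, a move of 0.7 kcal/mol. Across 420 counted pairs of 327 reactions in this class, by size, the median move is 1.2 kcal/mol for a barrier and 0.2 kcal/mol for a gap, and eight gaps of ten move by 0.5 kcal/mol or less; where the gap is called in the gas phase, in 226 pairs, the order holds in the conductor-like model of toluene in 201, turns in none and is too close to call in 25; this pair is one of those counted. For a further pair of this class, take the gap in the gas phase as the estimate of the gap in the conductor-like model of toluene, usually to within 0.5 kcal/mol; a barrier by itself moves by 1.2 kcal/mol in the median, at least twice as far as a gap (0.2 kcal/mol); the 0.5 kcal/mol comes from the spread of the gaps' moves and says nothing of the error of the continuum model. With 0.7 kcal/mol, the move of this pair's gap lies beyond the allowance of 0.5 kcal/mol; and the order stands: the lower barrier is the allyl member's in the gas phase and in the conductor-like model of toluene.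

How often such an estimate holds was counted on some computed cases of the class; for further cases it may hold less often.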